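The forecaster thought of the lone pair on sulfur the moment these structures went up. Let us put them on the board: `C[S:1]Cc1cccc(F)c1.[CH3:7][Br:8]>>C[S@@+:1](Cc1cccc(F)c1)[CH3:7].[Br-:8]`. The step drawn here, read from left to right, is a bimolecular alkylation of a sulfide by an alkyl halide to a sulfonium salt. To fix the names, partner A is `C[S:1]Cc1cccc(F)c1`, which bears S1, and partner B is `[CH3:7][Br:8]`, which bears C7 and Br8.

Let us read the drawing slowly. S1 carries a methyl group and a benzyl group, and the ring of that benzyl group has a fluorine meta to the point of attachment. C7 is the methyl carbon of partner B, and it is joined to Br8. In the same step S1-C7 forms and C7-Br8 breaks.

Now we follow the forecaster's thinking, with nothing but these drawings in hand. The forecaster reasoned that sulfur should be a soft and polarizable nucleophile well matched to a methyl electrophile. It assumed that a methyl carbon would offer no obstruction. The forecaster judged that the fluorine would matter little to S1 since it should stand on a ring one carbon removed from sulfur, and meta to the attachment. It expected that fluorine to raise the barrier slightly. The forecaster argued that a step from neutral molecules to ions should need a climb of its own. The forecaster inferred a figure for the barrier from these points.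

The geometry came next in its thinking. The forecaster reasoned that S1-C7 should be stretched well beyond its length in the product. It reasoned that C7-Br8 should be stretched well beyond its length in partner B. It guessed a figure for each. The forecaster argued that methyl transfer between sulfur and a bromide leaving group should give a fairly symmetric transition state in bond-order terms. It reasoned that the products should lie level with the reactants or a little below them in a polar medium. The forecaster concluded that the transition state would be central.

Now we leave the chalk reasoning and turn to the calculation, beginning with the path itself. The path runs in one stage, and its saddle point has a single imaginary frequency of 441i cm-1. The optimised structure there has an angle S1-C7-Br8 of 179° at the transition state.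

Take the bond that forms. At one end of our story stands an S1-C7 distance of 1.81 Å at the product end of the path, and at the saddle point we find an S1-C7 distance of 2.44 Å at the transition state. On that distance, the forecast of 2.35 Å for S1-C7 is 0.09 Å shorter than the calculated value and counts as a hit. The breaking bond shows a C7-Br8 distance of 1.97 Å at the reactant end of the path and then a C7-Br8 distance of 2.45 Å at the transition state. The forecast of 2.45 Å for C7-Br8 is exactly the calculated value and counts as a hit.

Charges are IAO charges and bond orders are Wiberg bond orders in the IAO basis. In those terms the saddle point carries an S1-C7 bond order of 0.41 at the transition state and a C7-Br8 bond order of 0.50. S1-C7 has covered 41% of the way to its product bond order, and C7-Br8 has covered 50% of the way to its product bond order. The two forming and breaking bonds have made 45% of their change in bond order on average, and the calculation adds a synchronicity of 0.90 at the transition state. As to the look of the saddle point, the blind forecast that the transition state would be central holds: the transition state is central.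

Let us walk along the three reacting atoms and write the charges beside each other. At the sulfur we have S1 with a charge of 0.04 e at the reactant end of the path and S1 with a charge of 0.29 e at the transition state. At the methyl carbon we have C7 with a charge of -0.40 e at the reactant end of the path and C7 with a charge of -0.32 e at the transition state. At the bromine we have Br8 with a charge of -0.12 e at the reactant end of the path and Br8 with a charge of -0.60 e at the transition state. Between the molecules, partner A has given up 0.34 e of charge at the transition state, and partner B has taken up 0.34 e of charge at the transition state.

The convention for energies goes on the board now: unless something else is named, an energy here is an electronic energy with zero-point energy at B3LYP-D3(BJ)/ma-def2-SVP (with p functions on hydrogen) in a conductor-like polarizable continuum model of acetonitrile, and a barrier is counted from the separated molecules; the geometries were optimised in that medium too.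

The orbitals go up beside those charges. We set the HOMO of partner A at -6.3 eV against the LUMO of partner B at -0.6 eV. The gap from the HOMO of partner A to the LUMO of partner B, 5.7 eV, is smaller than the gap from the HOMO of partner B to the LUMO of partner A, 6.9 eV.

Between the two sides of the drawing stands a reaction energy of -7.6 kcal/mol in electronic energy with zero-point energy between the separate, relaxed molecules of the two sides at B3LYP-D3(BJ)/ma-def2-SVP (with p functions on hydrogen) in a conductor-like polarizable continuum model of acetonitrile. At this level, the products lie further below the reactants than the forecaster expected.

What does it cost to bring each partner to its shape at the saddle point? The electronic distortion energy of partner B at B3LYP-D3(BJ)/ma-def2-SVP (with p functions on hydrogen) in a conductor-like polarizable continuum model of acetonitrile, 21.0 kcal/mol, is larger than that of partner A, 0.2 kcal/mol. Against that stands an electronic interaction energy of -10.6 kcal/mol between the two distorted partners at the transition state at B3LYP-D3(BJ)/ma-def2-SVP (with p functions on hydrogen) in a conductor-like polarizable continuum model of acetonitrile. The 0.2 kcal/mol of electronic energy to distort partner A, the 21.0 kcal/mol of electronic energy to distort partner B and the electronic interaction energy of -10.6 kcal/mol between them add up to the barrier of 10.6 kcal/mol in electronic energy above the separated molecules at B3LYP-D3(BJ)/ma-def2-SVP (with p functions on hydrogen) in a conductor-like polarizable continuum model of acetonitrile.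

The calculation ends this climb on an 11.1 kcal/mol barrier in electronic energy with zero-point energy above the separated molecules at B3LYP-D3(BJ)/ma-def2-SVP (with p functions on hydrogen) in a conductor-like polarizable continuum model of acetonitrile. The blind forecast of 23.0 kcal/mol for the barrier in electronic energy with zero-point energy above the separated molecules at B3LYP-D3(BJ)/ma-def2-SVP (with p functions on hydrogen) in a conductor-like polarizable continuum model of acetonitrile lies 11.9 kcal/mol over the calculated value.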